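`C[CH:2]([N:6]=[O:8])[C:4](N)=O`

C4-N6 and C2-C4 are the bonds at issue in `C[CH:2]([N:6]=[O:8])[C:4](N)=O>>C/[CH:2]=[N+:6](/[O-:8])[C:4](N)=O`: which of them is made, which is broken, and what does each reacting atom bear at the end of the step? A class here gathers steps in which the same bonds change; in this step a carbon-nitrogen bond forms, a carbon-carbon bond breaks, a carbon-nitrogen single bond becomes a double bond and a nitrogen-oxygen double bond becomes a single bond; its fellow members are steps that start from one molecule, from a public data set, recomputed here. The sorting looks at the changing bonds and at which of them share an atom, at nothing beyond in the molecule; the members hold up to 8 non-hydrogen atoms. The answer starts from the reactant, a single open-chain molecule. C2 is a saturated carbon that carries a methyl group, one hydrogen, the nitroso group N6-O8 and the amide carbonyl carbon C4. N6 is bonded to C2 by a single bond and to O8 by a double bond, and it carries no formal charge. C4 carries a carbonyl oxygen and an amino group, and its one bond to carbon is C2-C4. C4-N6 forms and C2-C4 breaks. In the same step N6-O8 drops to a single bond and C2-N6 rises to a double bond. At the saddle point, three of the four labelled atoms, C2, C4 and N6, form a ring, and O8 lies outside it. The product is a nitrone: C2 now bears the methyl group and its hydrogen and is double-bonded to N6; N6 bears a formal positive charge and the amide carbon C4; O8, singly bonded to N6, bears a formal negative charge. Measured from the minimum at the reactant end of the path, the two barriers share one level, B3LYP-D3(BJ)/def2-SVP in the gas phase, which also gave geometries and harmonic frequencies; in this class one molecule passes through the saddle point. Vibrations keep half a quantum each even at absolute zero: the zero-point energy; its change on the way to the saddle point goes into the barrier. This step's barrier: 45.8 kcal/mol in electronic energy, 44.0 kcal/mol with zero-point energy; the correction is -1.8 kcal/mol. 31 steps of the class are counted: their median correction is -1.7 kcal/mol, and four of five run from -2.4 kcal/mol to -1.0 kcal/mol; this step's correction lies inside that range. For a further step of the class: its electronic barrier less 1.7 kcal/mol, margin 0.7 kcal/mol: enough in at least four of five counted steps. What the median correction gives here, 44.1 kcal/mol, misses the computed 44.0 kcal/mol by 0.1 kcal/mol: inside the margin.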